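`COC(=O)[C:7]1=[C:9](C(F)(F)F)[N:5](C)[C:2](=[O:1])[C:3]1=O>>COC(=O)[C:7](/[C:9](C(F)(F)F)=[N:5]/C)=[C:3]=O.[C-:2]#[O+:1]`

`COC(=O)[C:7]1=[C:9](c2ccccc2)[N:5](C)[C:2](=[O:1])[C:3]1=[O:4]>>COC(=O)[C:7](/[C:9](c1ccccc1)=[N:5]/C)=[C:3]=[O:4].[C-:2]#[O+:1]`

Read from left to right, both reactions drawn here are of one class: each is a loss of carbon monoxide from a pyrrole-2,3-dione to an imidoylketene.

The single change between the two structures is the group on C9: the trifluoromethyl member carries a trifluoromethyl group there, the phenyl member a phenyl group. The rest of the drawing is identical in both reactions. Each reactant is a five-membered ring of four carbon atoms and one nitrogen atom. Within that ring, N5 bears a methyl group and is bonded to C2 and C9. C2 carries O1 as its carbonyl oxygen and is bonded to C3, another carbonyl carbon. C3 is bonded to C7, C7 bears a methyl ester group, and a double bond joins C7 to C9. In both members two bonds break, N5-C2 and C2-C3, and no bond forms. These two breaks take C2 out of the ring with O1, and the ring opens. C2-O1 becomes the triple bond drawn for carbon monoxide. N5-C9 rises to a double bond, C7-C9 drops to a single bond, and C3-C7 rises to a double bond. The changed group sits on C9, an end of neither broken bond. C9 is bonded to N5, an end of N5-C2, and it is the atom shared by N5-C9 and C7-C9. The products of each reaction are carbon monoxide and an open-chain imidoylketene, whose ketene unit is C7, C3 and the oxygen on C3 and whose imine nitrogen N5 keeps its methyl group.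

One set of geometries, from B3LYP-D3(BJ)/def2-SVP, serves both levels; gaps of 1.0 kcal/mol or less are left uncalled; every barrier below is an electronic energy in the gas phase; a barrier means, for both members, the height above the reactant at its lowest located minimum. At B3LYP-D3(BJ)/def2-SVP the barrier is 43.3 kcal/mol for the trifluoromethyl member and 46.0 kcal/mol for the phenyl member: the trifluoromethyl member has the lower one, by 2.7 kcal/mol. The barriers at ωB97M-V/def2-TZVP are 41.1 kcal/mol for the trifluoromethyl member and 43.0 kcal/mol for the phenyl member; between the two lies a gap of 1.9 kcal/mol, the trifluoromethyl member being the lower. Set against B3LYP-D3(BJ)/def2-SVP, ωB97M-V/def2-TZVP moves the trifluoromethyl member's barrier by -2.2 kcal/mol and the phenyl member's by -3.0 kcal/mol: the gap (the phenyl member's barrier less the trifluoromethyl member's) goes from +2.7 kcal/mol to +1.9 kcal/mol and so moves by 0.8 kcal/mol. For the 202 pairs counted in this class, which 139 reactions make up, a gap moves by 0.5 kcal/mol in the median where a barrier moves by 2.7 kcal/mol (sizes alone), and by 1.0 kcal/mol or less in eight pairs of ten; among the 139 pairs with a called gap at B3LYP-D3(BJ)/def2-SVP the order is the same at ωB97M-V/def2-TZVP for 118, the other way round for none and too close to call for 21; this pair is among those counted. As for a further pair of this class, the gap at ωB97M-V/def2-TZVP is usually found within 1.0 kcal/mol of the gap at B3LYP-D3(BJ)/def2-SVP; the barriers themselves move at least twice as far: 2.7 kcal/mol in the median against 0.5 kcal/mol; how true either level is lies outside these numbers. This pair's own move of the gap, 0.8 kcal/mol, lies within the 1.0 kcal/mol of eight in ten; and the order stands: the lower barrier is the trifluoromethyl member's at B3LYP-D3(BJ)/def2-SVP and at ωB97M-V/def2-TZVP.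

How often such an estimate holds was counted on some computed cases of the class; for further cases it may hold less often.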